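The nitro member: `C[c:6]1[n:4][n:9][cH:5][n:2][n:3]1.C/[CH:7]=[CH:10]/[N+](=O)[O-]>>C[C@@:6]12[N:4]=[N:9][C@@H:5]([N:2]=[N:3]1)[C@@H:7](C)[C@@H:10]2[N+](=O)[O-]`

The methyl member: `C[c:6]1[n:4][n:9][cH:5][n:2][n:3]1.C/[CH:10]=[CH:7]/C>>C[C@@:6]12[N:4]=[N:9][C@@H:5]([N:2]=[N:3]1)[C@@H:7](C)[C@@H:10]2C`

The two reactions shown share their class: either one, taken from left to right as drawn, is a Diels-Alder reaction of an azine with an alkene or allene.

One group separates the two reactions: the nitro member carries a nitro group on C10 where the methyl member carries a methyl group. On the left-hand side of each stand two molecules: a six-membered ring of four nitrogens and two carbons, with a methyl group on C6 and a hydrogen on C5, and an open-chain alkene with the double bond C7-C10 and a methyl group on C7. On the right-hand side of each stands one molecule, a bicycle with C6 and C5 as bridgeheads, linked by three two-atom bridges: N4-N9, N3-N2 and C10-C7. The right-hand side has two bonds that the left-hand side lacks: C6-C10 forms, and C5-C7 forms. As drawn, no bond is gone from between any two atoms. C10-C7 drops to a single bond, as do C6-N3, C6-N4, N2-C5 and N9-C5 of the ring, while N3-N2 rises to a double bond, and so does N4-N9. The changed group sits directly on C10 on both sides: on the left on a carbon of the double bond, on the right on a carbon that holds the new bond to C6.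

Structures are not part of the comparison: reactants and products are those optimised at B3LYP-D3(BJ)/def2-SVP for both levels; the four reaction energies are electronic energies, computed for the gas phase; a reaction energy is, for both members, the difference between the separate, relaxed molecules of the two sides, left-hand side subtracted from right-hand side; reaction energies are ranked with their signs, the more negative being the lower, and not ranked at 1.0 kcal/mol or less apart.

For the reaction energy at B3LYP-D3(BJ)/def2-SVP the calculation returns -18.1 kcal/mol for the nitro member and -21.5 kcal/mol for the methyl member: a difference of 3.4 kcal/mol, and the methyl member lies lower.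

The reaction energies at ωB97M-V/def2-TZVP are -21.5 kcal/mol (the nitro member) and -25.3 kcal/mol (the methyl member); the difference comes to 3.8 kcal/mol, and the lower value belongs to the methyl member.

On paper, the methyl member's reaction forwards and the nitro member's backwards add up to an exchange, whose energy is the methyl member's reaction energy less the nitro member's.

From B3LYP-D3(BJ)/def2-SVP to ωB97M-V/def2-TZVP, -3.4 kcal/mol is the shift of the nitro member's reaction energy and -3.8 kcal/mol that of the methyl member's; with its sign, the difference is -3.4 kcal/mol before and -3.8 kcal/mol after the change, 0.4 kcal/mol apart.

The count for this class covers 319 pairs built from 277 reactions: signs aside, the median is 3.7 kcal/mol for a reaction energy's shift and 0.6 kcal/mol for a difference's change, and 1.2 kcal/mol bounds the change in eight pairs out of ten; a lower member can be named at B3LYP-D3(BJ)/def2-SVP in 233 pairs: at ωB97M-V/def2-TZVP the same member is lower in 198, the other in 1, and the call is too close in 34; this pair is one of the pairs counted for the class.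

On a further pair from this class, take the difference as it stands at B3LYP-D3(BJ)/def2-SVP and use that value at ωB97M-V/def2-TZVP: eight pairs out of ten stay within 1.2 kcal/mol; in 198 of the 233 ranked pairs the lower member stays the same; single reaction energies are shifted at least twice as much, 3.7 kcal/mol against 0.6 kcal/mol in the median; whether either level is right in itself, these counts do not say.

This pair: a change of 0.4 kcal/mol in the difference, within the 1.2 kcal/mol that covers eight pairs in ten; at B3LYP-D3(BJ)/def2-SVP as at ωB97M-V/def2-TZVP, the lower reaction energy belongs to the methyl member.

How often such an estimate holds was counted on some computed cases of the class; for further cases it may hold less often.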